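Start with the aldehyde, the one place where the two reactions differ. In `CN(C)C(=O)CC=O` a dimethylcarbamoyl group hangs on the methylene beside the aldehyde carbon, and in `O=CCc1ccncc1` a 4-pyridyl group stands on that same methylene. The partner is the same in both: the diene `[CH2:1]=[CH:2]/[CH:7]=[CH:4]/Br`, with bromine on C4 at one end and a plain methylene, C1, at the other.

Drawn with labels, the dimethylcarbamoyl reaction is `Br/[CH:4]=[CH:7]/[CH:2]=[CH2:1].CN(C)C(=O)C[CH:3]=[O:9]>>CN(C)C(=O)C[C@H:3]1[C@@H:4](Br)[CH:7]=[CH:2][CH2:1][O:9]1`, and the 4-pyridyl reaction is `Br/[CH:4]=[CH:7]/[CH:2]=[CH2:1].c1cc(C[CH:3]=[O:9])ccn1>>Br[C@H:4]1[CH:7]=[CH:2][CH2:1][O:9][C@H:3]1Cc1ccncc1`. Two bonds form, C4-C3 and C1-O9, and they close a six-membered ring that holds one oxygen. C3-O9, C1-C2 and C4-C7 drop to single bonds and C7-C2 rises to a double bond. The varied group sits on neither of the atoms of the aldehyde that gain a bond; the methylene carrying it is bonded to C3.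

What does a swap one carbon away from the reacting aldehyde do to the barrier? Does it reach the new bond at C3, and does it reach the oxygen end? Here the level is ωB97M-V/def2-TZVP//B3LYP-D3(BJ)/def2-SVP in the gas phase, energies are told in electronic energy and a barrier is measured from the separated molecules, save where something else is named. For this swap, going from the dimethylcarbamoyl member to the 4-pyridyl member lowers the barrier in electronic energy above the separated molecules at ωB97M-V/def2-TZVP//B3LYP-D3(BJ)/def2-SVP in the gas phase by 2.4 kcal/mol, from 25.1 kcal/mol to 22.7 kcal/mol.

Now to each member's transition state, where the reacting atoms form a ring of six atoms and the shape is endo. The bond to ask about is C4-C3, which closes on the carbon beside the varied group. Then comes C1-O9, which closes on the aldehyde oxygen. How long is each of them in the two members, and what charge sits on the four atoms involved? Charges are IAO charges and bond orders are Wiberg bond orders in the IAO basis, at B3LYP-D3(BJ)/def2-SVP. Set side by side, the two members are about the same in the C4-C3 distance, the C1-O9 distance, the charge on C4, the charge on C1, the charge on C3 and the charge on O9, all at the transition state.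

As for its position along the path, the transition state is central in both members.

Where does the step end, once the ring is closed? For the finished ring, the reaction energy in electronic energy between the separate, relaxed molecules of the two sides at ωB97M-V/def2-TZVP//B3LYP-D3(BJ)/def2-SVP in the gas phase for the dimethylcarbamoyl member, -31.7 kcal/mol, and that for the 4-pyridyl member, -30.9 kcal/mol, are about the same.

For the method that optimised the structures, the barrier in electronic energy above the separated molecules at B3LYP-D3(BJ)/def2-SVP in the gas phase for the 4-pyridyl member, 16.0 kcal/mol, is lower than that for the dimethylcarbamoyl member, 19.5 kcal/mol.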